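The forecaster pictured a cyclic path at a glance. The drawing in question: `CC(C)C[S@@:5](=[O:6])[S:8][CH:3]1CCCC1>>CC(C)C[S:5][OH:6].C1CC[C:3](=[S:8])C1`.

As drawn, from left to right, this step is a syn elimination of a thiosulfinate over five centres, giving a thiocarbonyl compound and a sulfenic acid.

Reading the left side: S5 carries O6 and an isobutyl chain, and it is joined to S8. S8 is bonded to C3, a member of a ring of five carbons, and C3 carries H3. Reading across the arrow: H3-O6 forms, H3-C3 breaks and S8-S5 breaks. C3-S8 rises to a double bond, and S5-O6 drops to a single bond. Five atoms are in play, then: C3, H3, O6, S5 and S8.

Now the forecast, as it ran. The forecaster reasoned that O6 would act as an internal base and pluck H3 from C3 as S8-S5 broke. It pictured all of this as one concerted passage through a cyclic transition state of five atoms. The forecaster compared the step with the elimination of a simple sulfoxide and expected a lower barrier. The forecaster argued that a sulfur-sulfur bond would be longer and weaker than a carbon-sulfur bond, so stretching it should cost less. It reasoned too that sulfur lone pairs would help the emerging double bond. The secondary ring carbon should also ease the build-up of partial positive character. The forecaster expected the bent hydrogen transfer inside the cyclic arrangement to work against these gains. It guessed one figure, somewhat below the ordinary sulfoxide case, from that balance.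

For the geometry, the forecaster expected H3-C3 to be stretched but unbroken at the transition state. S8-S5 would start long and should extend further. The forecaster reasoned that both bond changes would be equally advanced, so the transition state should sit centrally between reactant and products.

Now the calculation. The saddle point it locates has a single imaginary frequency of 1213i cm-1, and the path has a single stage. Inside that mode, of the stretching of the three forming and breaking bonds in the imaginary mode, H3-O6 makes up 49%. On the other side of the hydrogen, of the stretching of the three forming and breaking bonds in the imaginary mode, H3-C3 makes up 51%. The sulfur-sulfur bond has its own entry: of the stretching of the three forming and breaking bonds in the imaginary mode, S8-S5 makes up 0%.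

Energies come next, and one convention covers them: unless the sentence names something else, read every energy as electronic energy at ωB97M-V/def2-TZVP on geometries from B3LYP-D3(BJ)/def2-SVP in the gas phase and every barrier as measured from the reactant at its lowest located minimum. For the whole step the computed figure is a reaction energy of 15.3 kcal/mol between the separate, relaxed molecules of the two sides, in electronic energy at ωB97M-V/def2-TZVP//B3LYP-D3(BJ)/def2-SVP in the gas phase. The climb to the saddle point is a barrier that comes to 28.7 kcal/mol above the reactant at its lowest located minimum, in electronic energy at ωB97M-V/def2-TZVP//B3LYP-D3(BJ)/def2-SVP in the gas phase. The blind forecast of 30.0 kcal/mol for the barrier in electronic energy above the reactant at its lowest located minimum at ωB97M-V/def2-TZVP//B3LYP-D3(BJ)/def2-SVP in the gas phase came out 1.3 kcal/mol too high, which counts as a hit.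

On to the geometry, taking the carbon-hydrogen bond to begin with. The path has H3-C3 at 1.11 Å at the reactant end of the path, and the saddle point has H3-C3 at 1.35 Å at the transition state. The forecast of 1.36 Å for H3-C3 came out 0.01 Å too long, which counts as a hit.

The sulfur-sulfur bond gets the same treatment, with S8-S5 at 2.22 Å at the reactant end of the path and S8-S5 at 2.61 Å at the transition state. For this stretch, the forecast of 2.62 Å for S8-S5 came out 0.01 Å too long, which counts as a hit.

The new oxygen-hydrogen bond completes the set: the saddle point has H3-O6 at 1.23 Å, and the path ends with H3-O6 at 0.98 Å at the product end of the path.

Lengths alone leave open how far each bond has come, so bond orders are the next thing to read. A note on terms: bond orders are Wiberg bond orders in the IAO basis and charges are IAO charges, at B3LYP-D3(BJ)/def2-SVP. The saddle point shows an H3-O6 bond order of 0.45 at the transition state, an H3-C3 bond order of 0.43 and an S8-S5 bond order of 0.40. Setting the two breaking bonds side by side, the bond order of H3-C3 at the transition state, 0.43, and that of S8-S5, 0.40, are about the same. The two bonds that only change order stand at a C3-S8 bond order of 1.35 at the transition state and an S5-O6 bond order of 1.10.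

Charges at two atoms, each from reactant to saddle point: the calculation has S5 with a charge of 0.94 e at the reactant end of the path and S5 with a charge of 0.66 e at the transition state. The migrating atom goes from H3 with a charge of 0.15 e at the reactant end of the path to H3 with a charge of 0.24 e at the transition state.

Progress, bond by bond: H3-O6 stands at 54% of its change in bond order. Likewise, H3-C3 stands at 52% of its change in bond order. For the sulfur-sulfur bond, S8-S5 stands at 48% of its change in bond order. Around the hydrogen, H3-O6 and H3-C3 are about equally far along at the transition state, and along the path H3-O6 and H3-C3 change together. Over the whole set, the three forming and breaking bonds have made 51% of their change in bond order on average at the transition state, with a synchronicity of 0.97 at the transition state to go with it. As for where the saddle point sits on the path, the blind forecast that the transition state would be central holds: the transition state is central.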